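Start with the groups at the reacting atoms. In the sulfoxide `C[S@:6](=O)Cc1ccccc1`, S6 carries a methyl group, a benzyl group and one oxygen, drawn doubly bonded, and the configuration at S6 is drawn as defined. In the peracid `C[C:9](=[O:7])[O:4][OH:8]`, the carbonyl carbon C9 carries a methyl group, the carbonyl oxygen O7 and the chain oxygen O4; O4 is joined to O8, and O8 bears H8. The other side of the arrow holds `C[S@:6](=O)(Cc1ccccc1)=[O:8]` and `C[C:9]([OH:7])=[O:4]`.

The step drawn here, read from left to right, is an oxidation of a sulfoxide to a sulfone by a peracid. The barrier is computed for the neutral sulfoxide and the neutral peracid in the gas phase, so it gives no rate, and this step alone does not show how a sulfoxide compares with its sulfide.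

Two bonds form and two break. The one new link between the two molecules is the S6-O8 bond, which forms; the other changes all lie within the peracid. There the O8-O4 bond breaks, and O8 is handed over to sulfur. The O8-H8 bond breaks as well, and the H8-O7 bond forms, which puts H8 on what was the carbonyl oxygen of the same peracid. Two drawn bond orders change around C9: the C9-O7 bond drops to a single bond, and the O4-C9 bond rises to a double bond. New in the products: S6 bears O8 as a second doubly bonded oxygen, which makes it a sulfone sulfur, and O8 has lost its links to O4 and H8. In acetic acid, O7 is the hydroxyl oxygen bearing the former H8, and O4 is the carbonyl oxygen, bonded to C9 alone.

One level throughout, B3LYP-D3(BJ)/def2-SVP, geometries and harmonic frequencies included; 298.15 K, ideal gases at 1 atm each; in this class two molecules meet at the saddle point; each barrier is taken from the separated molecules. To the electronic barrier are added the changes in zero-point energy and thermal enthalpy and the entropy term, which is minus the temperature times the change in entropy. For this step the calculation gives 5.1 kcal/mol in electronic energy and 16.9 kcal/mol in free energy: its correction is +11.8 kcal/mol. Two molecules become one unit at the saddle point, so free motion turns into vibration: the entropy term alone comes to +11.7 kcal/mol. 53 steps counted for the class: a median correction of +11.0 kcal/mol, four in five between +10.4 kcal/mol and +11.7 kcal/mol; this step's correction lies over that range. A margin of 0.7 kcal/mol around the electronic barrier plus 11.0 kcal/mol took in at least four in five of these steps: keep it for a further step. Checked on this step itself: 16.1 kcal/mol from the rule, 16.9 kcal/mol from the calculation, a distance of 0.8 kcal/mol, outside the margin.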